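`CC(C)(C)[C:7]1=[CH:2][C@:5]2(F)[C:1](=O)[O:11][C@H:3]1[CH:4]=[CH:10]2`

The bicyclic lactone carries a fluorine on the bridgehead C5, which also bears the carbonyl carbon C1. The other bridgehead, C3, bears the ring oxygen O11 and stands next to C7, the ring carbon with the tert-butyl group. The reaction as drawn is `CC(C)(C)[C:7]1=[CH:2][C@:5]2(F)[C:1](=O)[O:11][C@H:3]1[CH:4]=[CH:10]2>>O=[C:1]=[O:11].CC(C)(C)[c:7]1[cH:3][cH:4][cH:10][c:5](F)[cH:2]1`. The step drawn here, read from left to right, is a retro-Diels-Alder loss of carbon dioxide from the bicyclic adduct of a 2-pyrone and an alkyne. Two bonds break, C5-C1 and C3-O11. The bridge of C1 and O11 leaves as carbon dioxide, and the six remaining ring carbons end up in a benzene ring.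

The forecaster reasoned that the products should profit twice, from the stability of carbon dioxide and from the benzene ring. It concluded that the step should be very strongly downhill. The forecaster expected a partly benzene-like saddle point and a nearly linear departing carbon dioxide. It reasoned that the cost should therefore stay below that of a comparable hydrocarbon. The fluorine on C5 was thought to weaken the bond to C1 and to ease the barrier somewhat. The forecaster judged the tert-butyl group to be largely a spectator.

Barriers are counted from the reactant at its lowest located minimum; unless something else is named they are given in electronic energy, in the gas phase, at ωB97M-V/def2-TZVP//B3LYP-D3(BJ)/def2-SVP. The calculation finds a 19.3 kcal/mol barrier in electronic energy above the reactant at its lowest located minimum at ωB97M-V/def2-TZVP//B3LYP-D3(BJ)/def2-SVP in the gas phase. The blind forecast of 26.0 kcal/mol for the barrier in electronic energy above the reactant at its lowest located minimum at ωB97M-V/def2-TZVP//B3LYP-D3(BJ)/def2-SVP in the gas phase came out 6.7 kcal/mol too high.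

The choice of zero comes next. The minimum at the reactant end of the path can serve as a starting point too, and it yields a 19.3 kcal/mol barrier in electronic energy above the minimum at the reactant end of the path at ωB97M-V/def2-TZVP//B3LYP-D3(BJ)/def2-SVP in the gas phase.

The choice of level comes after that, on unchanged geometries. The barrier in electronic energy above the reactant at its lowest located minimum in the gas phase, always with the saddle point and the minima on both sides as optimised at B3LYP-D3(BJ)/def2-SVP, comes to 14.2 kcal/mol at B3LYP-D3(BJ)/def2-SVP, 13.9 kcal/mol at B3LYP/6-31G(d), 13.6 kcal/mol at B3LYP-D3(BJ)/6-31G(d), 19.4 kcal/mol at M06-2X/6-311+G(d,p) and 19.3 kcal/mol at ωB97M-V/def2-TZVP. Against the level of the geometry, going from B3LYP-D3(BJ)/def2-SVP to B3LYP/6-31G(d)//B3LYP-D3(BJ)/def2-SVP, in electronic energy in the gas phase, moves the barrier, counted from the reactant at its lowest located minimum, by 0.3 kcal/mol, which counts as about the same. With the functional of the geometry kept and its basis set exchanged, going from B3LYP-D3(BJ)/def2-SVP to B3LYP-D3(BJ)/6-31G(d)//B3LYP-D3(BJ)/def2-SVP, in electronic energy in the gas phase, moves the barrier, counted from the reactant at its lowest located minimum, by 0.6 kcal/mol, which counts as about the same. With both functional and basis set exchanged, going from B3LYP-D3(BJ)/def2-SVP to M06-2X/6-311+G(d,p)//B3LYP-D3(BJ)/def2-SVP, in electronic energy in the gas phase, raises the barrier, counted from the reactant at its lowest located minimum, by 5.2 kcal/mol.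

Continuum media come last. Going from the gas phase to a conductor-like polarizable continuum model of acetonitrile at B3LYP-D3(BJ)/def2-SVP, in electronic energy, lowers the barrier, counted from the reactant at its lowest located minimum, by 1.1 kcal/mol. With the second model of that solvent, going from the gas phase to the SMD (solvation model based on density) continuum model of acetonitrile at B3LYP-D3(BJ)/def2-SVP, in electronic energy, moves the barrier, counted from the reactant at its lowest located minimum, by 0.9 kcal/mol, which counts as about the same. For the other solvent, going from the gas phase to a conductor-like polarizable continuum model of toluene at B3LYP-D3(BJ)/def2-SVP, in electronic energy, moves the barrier, counted from the reactant at its lowest located minimum, by 0.6 kcal/mol, which counts as about the same. Then, going from the gas phase to the SMD (solvation model based on density) continuum model of toluene at B3LYP-D3(BJ)/def2-SVP, in electronic energy, moves the barrier, counted from the reactant at its lowest located minimum, by 0.4 kcal/mol, which counts as about the same.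

The step ends with a reaction energy of -47.7 kcal/mol in electronic energy between the minima at the two ends of the path at ωB97M-V/def2-TZVP//B3LYP-D3(BJ)/def2-SVP in the gas phase. It also carries a reaction energy of -53.6 kcal/mol in electronic energy between the minima at the two ends of the path at B3LYP-D3(BJ)/def2-SVP in the gas phase. Separation yields a reaction energy of -44.6 kcal/mol in electronic energy between the separate, relaxed molecules of the two sides at ωB97M-V/def2-TZVP//B3LYP-D3(BJ)/def2-SVP in the gas phase. The blind forecast of -47.0 kcal/mol for the reaction energy in electronic energy between the separate, relaxed molecules of the two sides at ωB97M-V/def2-TZVP//B3LYP-D3(BJ)/def2-SVP in the gas phase came out 2.4 kcal/mol too low.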